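In `C[C:2]1=[CH:3][C@@:1]2(CO)[N:8]=[N:6][C@@H:11]1[N:7]=[N:5]2>>C[c:2]1[cH:11][n:6][n:8][c:1](CO)[cH:3]1.[N:7]#[N:5]` the bonds to be broken are C1-N5 and N7-C11, and no bond forms between atoms that stand unbonded on the reactant side. The step drawn here, read from left to right, is a retro-Diels-Alder loss of dinitrogen from the bicyclic adduct of an azine and an alkyne. The reactant is a bicyclic molecule of eight ring atoms, four of carbon and four of nitrogen. C1 and C11 are its bridgeheads, and three bridges of two atoms each span them, each bridge holding one double bond: N5-N7, N6-N8 and C3-C2. C1 carries a hydroxymethyl group and C11 a hydrogen, and both are stereocentres as drawn; the methyl group stands on C2. The product side holds two molecules. One is dinitrogen, made of N5 and N7, whose double bond in the reactant is a triple bond here. The other is a pyridazine, a six-membered ring with two adjacent nitrogen atoms. Its ring runs C1, C3, C2, C11, N6, N8, and neither C1 nor C11 is a stereocentre on this side. In that ring, C1-N8, C11-N6, C1-C3 and C11-C2, single bonds in the reactant, gain double-bond character, while N6-N8 and C3-C2, double bonds in the reactant, are drawn as members of one delocalised set of ring bonds. The two reaction energies told here are taken between the separate, relaxed molecules of the two sides, as the product side's energy less the reactant side's; a single level serves throughout, B3LYP-D3(BJ)/def2-SVP in the gas phase, for geometries and harmonic frequencies too; throughout this class one molecule becomes two; free energies are for ideal gases at 298.15 K, each species at 1 atm; the entropy term of a correction is minus that temperature times the change of entropy, so a loss of entropy gives it a plus sign. A correction of -14.3 kcal/mol leads from this step's reaction energy of -58.4 kcal/mol in electronic energy to -72.7 kcal/mol in free energy. -13.4 kcal/mol is the entropy term by itself: splitting one molecule into two trades vibration for translation and rotation; the rest of the correction, -0.9 kcal/mol, is zero-point energy and thermal enthalpy. Class aside, over 8,900 computed steps in which one molecule becomes two, none larger than 27 non-hydrogen atoms, the middle one of the corrections is -15.2 kcal/mol; four in five stay between -17.1 kcal/mol and -13.4 kcal/mol; a step of an unknown class can go by the rule by the count of molecules: take 15.2 kcal/mol off its electronic reaction energy, with a margin of 1.9 kcal/mol. That margin comes from the steps counted, most of which lose a small molecule, and does not hold for every class: many steps that split a molecule take off about 18 kcal/mol. For the 54 steps counted in this class alone the correction has a median of -13.4 kcal/mol and spans -14.3 kcal/mol to -13.1 kcal/mol in four cases of five; the step told here stands at the lower end of that range. For a further step of the class: take 13.4 kcal/mol off its electronic reaction energy to obtain the one in free energy; margin 0.9 kcal/mol, that range's farthest reach from its median, which covers at least four in five of the counted steps; what the margin covers is the correction's spread, not the error of a reaction energy. Worked on this step, the rule by the count of molecules gives -73.6 kcal/mol; the calculation has -72.7 kcal/mol; the two lie 0.9 kcal/mol apart, inside the count's margin of 1.9 kcal/mol. By the class's rule the estimate is -58.4 kcal/mol less 13.4 kcal/mol, or -71.8 kcal/mol: a gap of 0.9 kcal/mol to the computed -72.7 kcal/mol, inside that rule's margin of 0.9 kcal/mol; on this step neither rule is the closer.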